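The question is which bonds change in the step `O=[C:8]1CC[CH2:5][NH:1]1>>[H]/[N:1]=[CH:5]/CC[CH:8]=O`, and how high its barrier stands.

The steps of its class are taken from two public data sets and computed anew: those in which the same pattern of bonds between the same elements forms, breaks and changes in order.

The reactant `O=[C:8]1CC[CH2:5][NH:1]1` is a lactam, a cyclic amide with a five-membered ring. C8 is its carbonyl carbon: it carries a doubly bonded oxygen outside the ring, and within the ring it is joined to N1 and to a methylene group. N1 is the amide nitrogen. It carries one hydrogen and stands between C8 and C5. C5 is itself a ring methylene carbon, bonded to N1, to H5, to a second hydrogen and to a further methylene group. Two methylene groups thus link C5 to C8 along the carbon side of the ring, and no bond of theirs changes in this step. No formal charge is drawn on either side, and each side is one molecule made of the same atoms.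

Two bonds break, C5-H5 and C8-N1, and one forms, C8-H5: the hydrogen H5 passes from C5 to C8. With C8-N1 gone, the ring opens. C5-N1 rises to a double bond. At the saddle point the reacting atoms C5, H5, C8 and N1 form a ring of four atoms.

The product `[H]/[N:1]=[CH:5]/CC[CH:8]=O` is an open-chain imino aldehyde. C8 now bears the former H5 beside its oxygen as an aldehyde group, and C5 keeps its second hydrogen and is double-bonded to N1, which keeps its own hydrogen.

Geometries from B3LYP-D3(BJ)/def2-SVP; on them electronic energies in the gas phase, barriers from the minimum at the reactant end of the path.

-1.5 kcal/mol: by so much this step's barrier moves from M06-2X/def2-TZVP, 96.5 kcal/mol, to ωB97M-V/def2-TZVP, 95.0 kcal/mol.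

The class's own record, 86 steps computed alike: a median move of -1.1 kcal/mol, eight of ten from -2.0 kcal/mol to -0.3 kcal/mol: this step lies inside that span.

For a next step of this class computed alike: add the class's median to the barrier at M06-2X/def2-TZVP and allow for 0.9 kcal/mol: in eight of ten or more of these steps the sum lay that near the barrier at ωB97M-V/def2-TZVP.

This step's own sum, 95.4 kcal/mol, misses its barrier at ωB97M-V/def2-TZVP by 0.4 kcal/mol: within the allowance; without the median added the miss is 1.5 kcal/mol; this step is one of the 86 steps counted.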